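Two aldehydes meet the same furan, `CO[c:8]1o[cH:2][cH:6][cH:9]1`, which carries a methoxy group on C8, the carbon next to the ring oxygen. One aldehyde is `c1coc([CH:3]=[O:4])n1`, with an oxazol-2-yl group on the carbonyl carbon C3. The other is `Clc1ccccc1[CH:3]=[O:4]`, with a 2-chlorophenyl group on that same carbon. The reaction of the oxazol-2-yl member is drawn as `CO[c:8]1o[cH:2][cH:6][cH:9]1.c1coc([CH:3]=[O:4])n1>>CO[C@:8]12O[C@H:2]([CH:6]=[CH:9]1)[C@@H:3](c1ncco1)[O:4]2`. Two bonds form, C2-C3 and C8-O4, and the reacting atoms make a ring of six atoms at an exo transition state in both members. C3-O4 drops to a single bond, C2-C6 and C9-C8 drop to single bonds, and C6-C9 rises to a double bond. The group that differs stands directly on an atom that gains a bond.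

The forecaster reasoned that the barrier would depend on how strongly the group on C3 pulled electron density out of the carbonyl. The forecaster expected the 2-chlorophenyl ring to give limited electronic help. The forecaster judged that twisting of that ring would also cost some conjugation. The forecaster reasoned that the oxazol-2-yl group would make C3 markedly more electrophilic, because its carbon-nitrogen double bond would be conjugated to the carbonyl. The forecaster concluded that the oxazol-2-yl member would have the lower barrier, and it guessed a figure for the gap.

The setting, unless another is named: electronic energy, ωB97M-V/def2-TZVP//B3LYP-D3(BJ)/def2-SVP, the gas phase, with a barrier measured from the separated molecules. The blind forecast that the oxazol-2-yl member would have the lower barrier holds: the barrier in electronic energy above the separated molecules at ωB97M-V/def2-TZVP//B3LYP-D3(BJ)/def2-SVP in the gas phase for the 2-chlorophenyl member, 13.5 kcal/mol, is higher than that for the oxazol-2-yl member, 12.2 kcal/mol. As for the size, the blind forecast of 3.0 kcal/mol for the gap by which the oxazol-2-yl member would lie below the other, both barriers taken in electronic energy above the separated molecules at ωB97M-V/def2-TZVP//B3LYP-D3(BJ)/def2-SVP in the gas phase, came out 1.7 kcal/mol too large, which counts as a hit. In the calculation, the barrier in electronic energy above the separated molecules at ωB97M-V/def2-TZVP//B3LYP-D3(BJ)/def2-SVP in the gas phase of the oxazol-2-yl member lies 1.3 kcal/mol below that of the 2-chlorophenyl member.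

The inspection of each transition state opens with C2-C3, the new bond on C3, and then turns to C8-O4. By bond order is meant the Wiberg bond order in the IAO basis, at B3LYP-D3(BJ)/def2-SVP. The two members are about the same in the C2-C3 distance, the C8-O4 distance, the share of its change in bond order that C2-C3 has made and the share of its change in bond order that C8-O4 has made, all at the transition state. Within each transition state the two new bonds can also be set side by side: C2-C3 is further along than C8-O4 at the transition state of the oxazol-2-yl member, and at the transition state of the 2-chlorophenyl member, C8-O4 is less advanced than C2-C3. Along the path, the transition state is central in both members.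

The step ends at the products `CO[C@@]12C=C[C@@H](O1)[C@@H](c1ncco1)O2` and `CO[C@]12C=C[C@H](O1)[C@H](c1ccccc1Cl)O2`. For this end of the step, the reaction energy in electronic energy between the separate, relaxed molecules of the two sides at ωB97M-V/def2-TZVP//B3LYP-D3(BJ)/def2-SVP in the gas phase for the 2-chlorophenyl member, -6.3 kcal/mol, and that for the oxazol-2-yl member, -7.0 kcal/mol, are about the same. For the barriers once more, the barrier in electronic energy above the separated molecules at B3LYP-D3(BJ)/def2-SVP in the gas phase for the 2-chlorophenyl member, 12.9 kcal/mol, is higher than that for the oxazol-2-yl member, 11.3 kcal/mol.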